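What does it cost to join the two ends of this cation into a ring?

The step as drawn is `CC/[CH:7]=[CH:6]/[CH+]/[CH:2]=[CH:3]/F>>CC[C@@H:7]1[CH+:6]C=[CH:2][C@H:3]1F`.

As drawn, from left to right, this step is a 4 pi electrocyclic ring closure of a pentadienyl cation.

Start with the drawing. The reacting stretch of the chain runs over five carbons: C7, C6, an unlabelled carbon with the formal positive charge, C2 and C3. An ethyl group stands on C7 and a fluorine on C3, so the two carbons that must meet carry different groups. One bond forms, C7-C3, and a ring closes. The ring in the product has five members. C7-C6 drops to a single bond, and so does C2-C3, while the bond between the unlabelled central carbon and C2 rises to a double bond. The formal charge of the product is drawn on C6.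

How long is the new bond when the system passes over the top? The optimised structure has C7-C3 at 2.06 Å at the transition state, and the path ends with C7-C3 at 1.56 Å at the product end of the path.

How far has the bonding changed by then? The bond orders are of Wiberg's kind, in the IAO basis and the charges are IAO charges, at B3LYP-D3(BJ)/def2-SVP. The new bond appears as C7-C3 with a bond order of 0.43 at the transition state. C7-C3 has covered 43% of the way to its product bond order. The two bonds drawn double on the left stand as C7-C6 with a bond order of 1.33 and C2-C3 with a bond order of 1.29.

And what happens to the charge on the two carbons that meet? The open chain has C7 with a charge of 0.05 e at the reactant end of the path and C3 with a charge of 0.30 e. Then come C7 with a charge of -0.04 e at the transition state and C3 with a charge of 0.23 e.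

Where does this point lie between the two ends? The transition state is central, and the path runs in one stage.

That leaves the cost. The level is ωB97X-D/def2-TZVP//B3LYP-D3(BJ)/def2-SVP in the gas phase and the energies are given in free energy (harmonic, 1 atm), unless something else is named; a barrier is counted from the reactant at its lowest located minimum. The calculation gives a barrier in free energy (harmonic, 1 atm) above the reactant at its lowest located minimum at ωB97X-D/def2-TZVP//B3LYP-D3(BJ)/def2-SVP in the gas phase that comes to 17.7 kcal/mol.

Where does the step end? For the whole step, the calculation has a reaction energy in free energy (harmonic, 1 atm) between the separate, relaxed molecules of the two sides at ωB97X-D/def2-TZVP//B3LYP-D3(BJ)/def2-SVP in the gas phase that comes to 6.0 kcal/mol.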